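In the nitrile sulfide `COC(=O)c1cccc([C:8]#[N+:9][S-:1])c1`, C8 carries an aryl ring, and that ring bears a methyl ester group in the meta position relative to C8. C8 is triply bonded to N9, which carries the formal positive charge, and N9 is singly bonded to S1, which carries the formal negative charge. S1 is a terminal atom with no further substituent. In chloroacetylene `Cl[C:6]#[CH:7]`, C6 carries a chlorine atom, C7 carries a hydrogen atom, and the two carbons are joined by a triple bond. Five atoms therefore take part: a chain of three from the nitrile sulfide and a pair from chloroacetylene. The chain has two ends, C8 and S1, and the pair has two ends, C6 and C7. Two pairings of these ends exist. This step takes the pairing of C8 with C6 and of S1 with C7, and it gives `COC(=O)c1cccc(-[c:8]2[n:9][s:1][cH:7][c:6]2Cl)c1`. C8-C6 forms and S1-C7 forms in the same step. Two new bonds form and no bond breaks: every atom of both reactants stays in the product. The product is an isothiazole, a five-membered ring of three carbons, one nitrogen and one sulfur. Going round this ring from the carbon that bears the aryl ring, the atoms are C8, N9, S1, C7 and C6. The chlorine stands on C6, bonded directly to C8, so the chlorine and the aryl ring lie on neighbouring ring carbons. The hydrogen stays on C7, which is now bonded to S1. The formal charges on N9 and S1 are gone in the product as drawn. The ester group and the aryl ring carry no changing bond. Energies are electronic, at B3LYP-D3(BJ)/def2-SVP; the barrier is counted from the complex of the two partners; each number in a solvent rests on single points at the gas-phase geometries and is set against the gas phase; 0.5 kcal/mol or less counts as about the same. The calculation gives this step a barrier of 16.3 kcal/mol in the gas phase. In acetonitrile the conductor-like model raises the barrier by 0.4 kcal/mol and SMD raises it by 0.3 kcal/mol: both count as about the same as in the gas phase. In toluene the conductor-like model raises the barrier by 0.2 kcal/mol and SMD raises it by 0.3 kcal/mol: both count as about the same as in the gas phase. Between the two solvents in the conductor-like model the barrier differs by 0.2 kcal/mol, which counts as about the same. The charges are IAO charges. The labelled atoms are S1, N9 and C8 of the nitrile sulfide and C6 and C7 of chloroacetylene; at them C8-C6 and S1-C7 form, and C8-N9 and C6-C7, each drawn as a triple bond in the reactants, become ring bonds of the product. Signs aside, the labelled atoms bear about as much charge at the transition state as at the reactant end of the path. In every 100 steps computed alike whose labelled atoms bear about as much charge, signs aside, at the transition state, acetonitrile in the conductor-like model lowers the barrier in 46, raises it in 18 and leaves it about the same in 36: this step belongs to the 36 with about the same barrier; in SMD acetonitrile leaves this step's barrier about the same.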